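How even is the transition state of this step at its two reacting ends?

The step as drawn: `[n:3]1[n:1][c:10]([n:8][n:2][c:6]1-c1ccc(C(Nc2nc(c(OC)nn2)NCCCC)=O)cc1)C.O([CH:5]=[CH2:4])C>>COc1c(NCCCC)nc(NC(=O)c2ccc(cc2)[C@:6]23[N:2]=[N:8][C@:10](C)([C@H:5]([CH2:4]2)OC)[N:1]=[N:3]3)nn1`

The reaction is a cycloaddition of an alkene to a tetrazine, as far as the bicycle that still holds nitrogen.

Reading the drawing, atom by atom. The substrate carries a six-membered ring with four nitrogens and two carbons. C6 bears a benzene ring, which holds the amide link to the rest of the molecule, and C10 bears a methyl group. In the methyl vinyl ether, C5 bears the methoxy group and C4 is the bare methylene end. The new bonds pair these atoms up: C6-C4 forms, and C10-C5 forms. So the methylene end goes onto the carbon with the benzene ring, and the carbon with the methoxy group goes onto the carbon with the methyl group. In the product, C6 and C10 are joined three ways: through N2-N8, through N1-N3 and through C4-C5.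

The drawn bonds change too. C4-C5 becomes a single bond. N2-N8 and N1-N3 rise to double bonds. C6-N2, C6-N3, N8-C10 and C10-N1 drop to single bonds.

Each end of the alkene carries different groups, and so does each ring carbon it meets. Are the two new bonds equally long at the saddle point, then? If they differ, which one is shorter? Both geometries and energies rest on a neural network potential, OrbMol v2. The potential aims to copy ωB97M-V with def2-TZVPD. Energies and geometries both include a correction from a small network taught on similar steps at the potential's target DFT level.

C10-C5 at the transition state, 2.20 Å, is longer than C6-C4, 2.00 Å.

For scale, the product has a C6-C4 distance of 1.55 Å at the path's end and C10-C5 at 1.56 Å at the product end.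

Lengths are only part of it, so on to the bonding itself. For what comes next, GFN2-xTB gave charges and Wiberg bond orders.

What do the two new bonds look like in these terms? The transition state has C6-C4 with a bond order of 0.41 in the transition structure and C10-C5 with a bond order of 0.26.

And the alkene bond that both of them draw on? The same structure shows C4-C5 with a bond order of 1.43.

Next the ring. Do the nitrogen pairs on the two sides match? The computation gives N2-N8 with a bond order of 1.56 and N1-N3 with a bond order of 1.54.

Around C6 the ring bonds are C6-N2 with a bond order of 1.17 and C6-N3 with a bond order of 1.19. Around C10 they are N8-C10 with a bond order of 1.24 and C10-N1 with a bond order of 1.24.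

Which partner gives electrons here? The methyl vinyl ether has given up electron density at the saddle point, and the substrate has taken up electron density at the transition state.

Only now the energies.

For the energy, the measure is gas-phase electronic energy, from the isolated molecules.

How high is the climb to this structure? The step costs a barrier of 15.5 kcal/mol. The barrier rests on a single starting conformer.

And what about the bicycle on the product side? The step comes out with a reaction energy of -16.7 kcal/mol between the separated, relaxed molecules of the two sides.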